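The bonds that have to be made and broken stand in the labelled reaction `C[N-:6][N+:4]#[C:5]C(F)(F)F.CCC[CH:9]=[CH2:7]>>CCC[C@@H:9]1[C:5](C(F)(F)F)=[N:4][N:6](C)[CH2:7]1`. The step drawn here, read from left to right, is a 1,3-dipolar cycloaddition of a nitrile imine to an alkene. Two bonds form, C5-C9 and N6-C7, and the drawing marks none as broken. The nitrile imine holds its reacting atoms in a chain of N6, N4 and C5: N6 bears a methyl group and a formal negative charge, N4 bears a formal positive charge and is triple-bonded to C5, and C5 bears the trifluoromethyl group. The alkene has its double bond between C7, a methylene end, and C9, which bears one hydrogen and a propyl chain. In the same step C9-C7 drops to a single bond, and C5-N4 goes from a triple to a double bond. New in the product, `CCC[C@H:9]1[CH2:7][N:6](C)[N:4]=[C:5]1C(F)(F)F`, is a neutral ring of five atoms, and C9, with its propyl chain, is now a stereocentre in the configuration drawn. Electronic energies in the gas phase, barriers from the separated molecules; both levels on geometries from B3LYP-D3(BJ)/def2-SVP. From M06-2X/def2-TZVP to ωB97M-V/def2-TZVP this step's barrier goes from 8.8 kcal/mol to 7.0 kcal/mol: by -1.8 kcal/mol. The 175 steps of its class computed alike show -1.2 kcal/mol in the median for that change, eight of ten between -1.7 kcal/mol and -0.7 kcal/mol: this step lies under the lower end of that span. For a next step of this class computed alike, add the class's median to its barrier at M06-2X/def2-TZVP and allow 0.5 kcal/mol either way for the barrier at ωB97M-V/def2-TZVP: the sum lay that near in eight of ten or more of the steps counted. Taken as it is, this step's barrier at M06-2X/def2-TZVP misses the one at ωB97M-V/def2-TZVP by 1.8 kcal/mol; the class's median added gives a sum of 7.6 kcal/mol, 0.6 kcal/mol away: outside the allowance. This step is one of the 175 steps counted.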